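Which bonds change in the step `C=CC[N+:5](=[CH2:2])[O-:9].C/[CH:3]=[CH:7]/[N+](=O)[O-]>>C=CC[N:5]1[CH2:2][C@H:3](C)[C@@H:7]([N+](=O)[O-])[O:9]1`, and how high is its barrier?

In the one molecule, the nitrogen N5 carries an allyl group and a formal positive charge; it is double-bonded to the methylene carbon C2 and single-bonded to O9, which carries a formal negative charge. In the other molecule, C3 and C7 are joined by a double bond drawn trans, and each bears one hydrogen; C3 also bears a methyl group, and C7 a nitro group. The step drawn here, read from left to right, is a 1,3-dipolar cycloaddition of a nitrone to an alkene.

Two bonds form: C2-C3 joins the methylene carbon to the methyl-bearing alkene carbon, and O9-C7 joins the oxygen to the nitro-bearing alkene carbon. C2-N5 drops to a single bond, and C3-C7 drops to a single bond. The product has a new five-membered ring of N5, C2, C3, C7 and O9. In it, N5 bears the allyl group and no formal charge, and O9 no formal charge; C3 is a stereocentre bearing the methyl group, and C7 a stereocentre bearing the nitro group and O9.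

Both barriers count from the separated molecules, at B3LYP-D3(BJ)/def2-SVP, with geometries and harmonic frequencies of that level, as ideal gases at 298.15 K and 1 atm each; in this class two molecules meet at the saddle point. To the electronic barrier are added the changes in zero-point energy and thermal enthalpy and the entropy term, which is minus the temperature times the change in entropy. This step's barrier is 2.3 kcal/mol in electronic energy and 17.0 kcal/mol in free energy: a correction of +14.7 kcal/mol. +13.6 kcal/mol is the entropy term by itself: where two molecules moved and turned freely, one unit does so at the saddle point, and the rest has become vibration. In the 318 steps counted for this class the median correction is +14.6 kcal/mol, four in five from +13.6 kcal/mol to +15.5 kcal/mol; this step's correction lies inside that range. The rule to carry over: electronic barrier plus 14.6 kcal/mol gives the barrier in free energy, within 1.0 kcal/mol for at least four in five counted steps. Checked on this step itself: 16.9 kcal/mol from the rule, 17.0 kcal/mol from the calculation, a distance of 0.1 kcal/mol, inside the margin. With the geometries unchanged, a better level, ωB97M-V/def2-TZVP, gives this step an electronic barrier of 9.3 kcal/mol.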